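`[CH:2]#[N+:5][CH2-:4].FC(F)(F)[C:1]#[N:8]`

Bonds to make: C2-C1 and C4-N8, both new in `[CH:2]#[N+:5][CH2-:4].FC(F)(F)[C:1]#[N:8]>>FC(F)(F)[C:1]1=[N:8][CH2:4][N:5]=[CH:2]1`. The step drawn here, read from left to right, is a 1,3-dipolar cycloaddition of a nitrile ylide to a nitrile. On the left, the ylide is a chain of three heavy atoms: C2 carries one hydrogen and a triple bond to N5, N5 has the formal positive charge, and C4 is a methylene end with the formal negative charge. Its partner is trifluoroacetonitrile, where C1 carries the trifluoromethyl group and a triple bond to the terminal N8. On the right stands one neutral five-membered ring of C1, N8, C4, N5 and C2. No bond is gone outright on this side, though the triple bond between C1 and N8 is a double bond here, and the one between C2 and N5 likewise. The formal charges of the ylide are gone. The energies are electronic, in the gas phase; by reaction energy is meant the difference between the separate, relaxed molecules of the two sides; the two levels differ in how the energy is computed, not in the structures: the geometries are those of B3LYP-D3(BJ)/def2-SVP. This step's reaction energy is -70.9 kcal/mol at M06-2X/def2-TZVP and -73.7 kcal/mol at ωB97M-V/def2-TZVP: the reaction energy shifts by -2.8 kcal/mol. Within the class, over 39 counted steps, shifts run from -4.1 kcal/mol to -3.3 kcal/mol in eight cases of ten, with a median of -3.8 kcal/mol; among those counted, this step lies over that span. For a further step in this class, the class's rule gives that step's reaction energy at ωB97M-V/def2-TZVP as the one at M06-2X/def2-TZVP less 3.8 kcal/mol; 0.5 kcal/mol is the margin, that span's farthest reach from its median; the margin tells how well the one level can stand in for the other in this class, not how accurate either is. On this step: -70.9 kcal/mol less 3.8 kcal/mol gives -74.7 kcal/mol, against -73.7 kcal/mol at ωB97M-V/def2-TZVP; the two values lie 1.0 kcal/mol apart, outside the margin.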